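The structures of `CC(=O)c1ccc([C:7]2=[CH:8][CH2:4]O[CH2:6]2)cc1>>CC(=O)c1ccc(-[c:7]2[cH:8][cH:4]o[cH:6]2)cc1.[H][H]` place the ring oxygen between the two carbons that must give up hydrogen. C4 and C6 are both saturated ring carbons, each bonded directly to that oxygen. Each carries two hydrogens in the reactant, and H4 on C4 and H6 on C6 are the ones that depart. The surroundings of these two carbons differ on their other side. C6 is attached to C7, and C7 bears the only substituent of the ring, a benzene ring with an acetyl group opposite the point of attachment. C4 is attached to C8, which bears a single hydrogen and no substituent. C7 and C8 share the double bond of the reactant. The ring itself has five members, four carbons and one oxygen. The acetyl group and the benzene ring appear unchanged on both sides of the arrow.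

As drawn, from left to right, this step is a loss of dihydrogen from a five-membered ring (a 1,4-elimination across the ring).

As drawn, H4-C4 and C6-H6 break, and H4-H6 forms between the two departing hydrogens. Within the ring, C4-C8 rises to a double bond, C7-C6 rises to a double bond and C8-C7 drops to a single bond. One product is a furan ring with the aryl group on C7, and the other is dihydrogen.

What might one anticipate from these structures alone? The forecaster reasoned that the barrier would be governed by the cost of stretching H4-C4 and C6-H6 while H4-H6 would still be weak. The forecaster argued that a ring oxygen would not lower that cost much. The two departures were not expected to be equivalent. The forecaster thought that the aryl-bearing C7 would stabilise the change at C6 better than the unsubstituted C8 would stabilise the change at C4, which is probably mistaken, since a developing charge or radical can spread into the aryl group from C4 but not from C6. On the forecaster's premise, C6-H6 should lengthen first, with H4-C4 following and H4-H6 forming from the two hydrogens. The forecaster assumed that the step would be close to thermoneutral or uphill, and that H4-H6 would have to be substantially formed before the energy could descend. The forecaster concluded that the transition state should be late, with both bonds to carbon largely broken. The forecaster expected one continuous passage through a single transition state because it judged the asymmetry between the two sides of the ring to be small.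

Three bonds are worth following along the path: H4-H6, H4-C4 and C6-H6. The level is B3LYP-D3(BJ)/def2-SVP in the gas phase and the energies are given in electronic energy, unless something else is named; a barrier is counted from the minimum at the reactant end of the path. The bond orders are of Wiberg's kind, in the IAO basis and the charges are IAO charges. The place to look is the gap between H4 and H6 and the two bonds that tie these hydrogens to carbon. At 1% of the stretch of the path in which the bonds change the electronic energy at B3LYP-D3(BJ)/def2-SVP in the gas phase is 22.1 kcal/mol above the minimum at the reactant end of the path, with H4-H6 at 1.67 Å (bond order 0.04), H4-C4 at 1.17 Å (0.87), C6-H6 at 1.16 Å (0.87).

Where, then, does the highest point of the path lie? The transition state comes at 38% of the stretch of the path in which the bonds change. And how high is it? The climb to that saddle point comes out as a barrier in electronic energy above the minimum at the reactant end of the path at B3LYP-D3(BJ)/def2-SVP in the gas phase that comes to 51.3 kcal/mol. Beside it stands a barrier in electronic energy above the minimum at the reactant end of the path at ωB97M-V/def2-TZVP//B3LYP-D3(BJ)/def2-SVP in the gas phase that comes to 54.0 kcal/mol. As to height, the blind forecast of 58.0 kcal/mol for the barrier in electronic energy above the minimum at the reactant end of the path at B3LYP-D3(BJ)/def2-SVP in the gas phase lies 6.7 kcal/mol over the calculated value.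

How far has each carbon parted from its hydrogen at that place, and do the two go in turn or in one motion? At the transition state, H4-C4 and C6-H6 are about equally far along. H4-C4 is half changed at 37% of the stretch of the path in which the bonds change, and C6-H6 is half changed at 38% of that stretch. Regarding the sequence of the two cleavages, the blind forecast that C6-H6 would change before H4-C4 along the path does not hold: along the path H4-C4 and C6-H6 change together. The forecast that the transition state would be late does not hold: judged by how far the bond changes have come, the transition state is central.

The next place to look is the descent from the saddle point, where the same three bonds can be followed once more. At 51% of the stretch of the path in which the bonds change the electronic energy at B3LYP-D3(BJ)/def2-SVP in the gas phase is 47.8 kcal/mol above the minimum at the reactant end of the path, with H4-H6 at 0.90 Å (bond order 0.64), H4-C4 at 1.66 Å (0.26), C6-H6 at 1.64 Å (0.28).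

The point at 51% of that stretch is not the path's end: its energy stands 35.3 kcal/mol above the minimum at the product end of the path. The calculation gives a reaction energy in electronic energy between the minima at the two ends of the path at B3LYP-D3(BJ)/def2-SVP in the gas phase that comes to 12.5 kcal/mol. The blind forecast that the path would run in one stage holds: the path has a single stage.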